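`FC(F)/[N:4]=[CH:8]/[O:7][c:5]1ccccc1>>FC(F)[N:4]([CH:8]=[O:7])[c:5]1ccccc1`

`Fc1ccccc1/[N:4]=[CH:8]/[O:7][c:5]1ccccc1>>Fc1ccccc1[N:4]([CH:8]=[O:7])[c:5]1ccccc1`

The pair shown is made of two reactions of a single class: from left to right as drawn, a Chapman rearrangement each time.

One group separates the two structures: the substituent on N4, a difluoromethyl group in the difluoromethyl member and a 2-fluorophenyl group in the 2-fluorophenyl member. On the left-hand side of each reaction, N4 carries that group and is double-bonded to C8. C8 bears one hydrogen and is single-bonded to O7, and O7 is joined to C5, a carbon of a phenyl ring. On the right-hand side, N4 carries three carbons: C8, C5 and the carbon of the varied group. O7 is bound to C8 alone, as the oxygen of a formyl group. For both reactions alike, C5-N4 forms, a bond that the left-hand side lacks, and C5-O7 is lost. O7-C8 rises to a double bond, and C8-N4 drops to a single bond. The varied group is attached to N4 on both sides, directly on an atom whose bonds change. Its attached carbon is one atom away from C8 on both sides, and one atom away from C5 on the right-hand side. The fluorine atoms lie further off. In the difluoromethyl member, both are on the carbon bound to N4. In the 2-fluorophenyl member, the single fluorine is on the ring carbon next to the carbon bound to N4.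

Two reaction energies within 1.0 kcal/mol of each other are too close to call; otherwise the more negative one is named as the lower; the reaction energies compared are electronic ones, from the single level B3LYP-D3(BJ)/def2-SVP; the same structures, those optimised in the gas phase, are used in both media; both reaction energies are defined alike: the difference between the reactant and the product, each at its lowest located minimum, with the left-hand side subtracted.

For the reaction energy in the gas phase the calculation returns -19.1 kcal/mol for the difluoromethyl member and -17.3 kcal/mol for the 2-fluorophenyl member; the two differ by 1.8 kcal/mol, with the difluoromethyl member the lower.

In a conductor-like polarizable continuum model of acetonitrile, -20.5 kcal/mol is computed as the reaction energy of the difluoromethyl member, -19.4 kcal/mol as that of the 2-fluorophenyl member: a difference of 1.1 kcal/mol, and the difluoromethyl member lies lower.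

On paper, the 2-fluorophenyl member's reaction forwards and the difluoromethyl member's backwards add up to an exchange, whose energy is the 2-fluorophenyl member's reaction energy less the difluoromethyl member's.

Between the gas phase and the conductor-like model of acetonitrile the shifts in reaction energy are -1.4 kcal/mol for the difluoromethyl member, -2.1 kcal/mol for the 2-fluorophenyl member: the difference goes from +1.8 kcal/mol to +1.1 kcal/mol, a change of 0.7 kcal/mol.

From 132 reactions of this class 178 pairs were formed and counted: signs aside, the median is 1.3 kcal/mol for a reaction energy's shift and 0.3 kcal/mol for a difference's change, and 0.9 kcal/mol bounds the change in eight pairs out of ten; for the 67 pairs that can be ranked in the gas phase, the ranking in the conductor-like model of acetonitrile is the same in 47, reversed in 1 and too close to call in 19; that count includes this pair.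

Looking ahead to the next pair of this class, the difference in the gas phase serves as the estimate in the conductor-like model of acetonitrile, to within 0.9 kcal/mol eight times out of ten; in 47 of the 67 ranked pairs the lower member stays the same; for a single reaction energy the median shift is 1.3 kcal/mol, two times the difference's 0.3 kcal/mol or more; agreement between the two settings is counted; the accuracy of the continuum model is a separate matter.

For this pair the rule is off by 0.7 kcal/mol, a miss within the 0.9 kcal/mol that covers eight pairs in ten; in the gas phase as in the conductor-like model of acetonitrile, the lower reaction energy belongs to the difluoromethyl member.

How often such an estimate holds was counted on some computed cases of the class; for further cases it may hold less often.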